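`c1cc2c(cc1)[n:1]c([nH]2)-c1[c:5]([C:8]([NH:4][c:7]2c3ccccc3cc[cH:3]2)=[O:2])[nH]cn1`

On the carbonyl side of the bond C8-N4 you find O2 and C5, and C5 belongs to an imidazole ring. The ring carbon beside C5 carries a benzimidazole, whose unprotonated ring nitrogen is N1. On the nitrogen side, N4 bears H4 and C7, and C7 belongs to a naphthalene, with C3 as its ring neighbour. Here is the molecule: `c1cc2c(cc1)[n:1]c([nH]2)-c1[c:5]([C:8]([NH:4][c:7]2c3ccccc3cc[cH:3]2)=[O:2])[nH]cn1`

What happens here is a turn around the carbon-nitrogen bond in an N-aryl amide. Take O2 and C5 as your frame, and watch C7 and H4 swing around the bond. A neural network potential named OrbMol v2 supplied energies and coordinates. Which atom stands on the side of O2? The side of O2 is held by C7 in the form it leaves and by H4 in the form it reaches. Now follow the swing by its torsions. The torsion angle O2-C8-N4-H4 passes from about 180° in the form it leaves to 74° at the saddle and to about -10° in the form it reaches. The torsion O2-C8-N4-C7 reads -56° at the saddle point, against about 0° in the form it leaves and about 165° in the form it reaches. Does the bond itself stretch? C8-N4 is 1.35 Å in the form it leaves, 1.46 Å in the transition state and 1.36 Å in the form it reaches. Does N4 fold along the way? In the form it leaves the sum of the three bond angles at N4 is 360°, at the saddle point about 340°, in the form it reaches 360°. At the saddle point C7 and H4 straddle the carbonyl plane and lean toward O2. What becomes of the distance between the amide hydrogen and the benzimidazole? H4···N1 goes from 1.9 Å through 5.2 Å at the transition state to 4.1 Å. And what do the neighbouring rings do? The group joined through N4-C7 turns as well: the twist about N4-C7 (zero when flat) goes from about 30° in the form it leaves to about 25° at the transition state and to about 55° in the form it reaches. A turn about C8-C5 comes with the motion, and C8-C5 runs from 1.49 Å through 1.46 Å at the saddle to 1.48 Å. OrbMol v2 approximates ωB97M-V in def2-TZVPD. What does the whole swing cost you? The measure is gas-phase electronic energy, from the starting form. You pay a barrier of 29.2 kcal/mol. A single initial conformer lies behind the barrier. Counted from the start, the final form is 11.6 kcal/mol higher, which leaves a barrier of 17.6 kcal/mol for the way back. Only one of the two ways over the top was followed.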